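`Cc1cc[c:6]([CH3:4])[nH:5]1`

Two bonds have to be dealt with: C4-H4 breaks and N5-H4 forms. The starting molecule is `Cc1cc[c:6]([CH3:4])[nH:5]1`, a five-membered ring with a methyl group on each carbon next to nitrogen. H4 belongs to the methyl carbon C4, and C4 hangs on the ring carbon C6, which is itself joined to N5. The hydrogen therefore travels from C4 to N5 across C6. In the product `C[C-]1C=C[C:6](=[CH2:4])[NH2+:5]1` the nitrogen holds two hydrogens and a positive formal charge, the ring carbon with the other methyl group holds a negative one, and C6-C4 rises to a double bond. At the saddle point the reacting atoms H4, C4, C6 and N5 form a ring of four atoms.

What has to be known before any energy is quoted? The convention, and where the geometries come from: the level is B3LYP-D3(BJ)/def2-SVP in the gas phase and the energies are given in electronic energy, unless something else is named; a barrier is counted from the minimum at the reactant end of the path.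

How high is the saddle point on its own geometry's footing? The calculation gives a barrier of 100.4 kcal/mol in electronic energy above the minimum at the reactant end of the path at B3LYP-D3(BJ)/def2-SVP in the gas phase. And where does the path end? The calculation gives a reaction energy of 69.9 kcal/mol in electronic energy between the minima at the two ends of the path at B3LYP-D3(BJ)/def2-SVP in the gas phase.

A sceptic now asks how much of this number belongs to the molecule and how much to the method. The saddle point and the minima on both sides stay as optimised, and each further method is a single point on them. What happens when the same functional is taken bare, with the same basis set? The calculation gives a barrier of 101.3 kcal/mol in electronic energy above the minimum at the reactant end of the path at B3LYP/def2-SVP//B3LYP-D3(BJ)/def2-SVP in the gas phase, and going from B3LYP-D3(BJ)/def2-SVP to B3LYP/def2-SVP//B3LYP-D3(BJ)/def2-SVP, in electronic energy in the gas phase, moves the barrier, counted from the minimum at the reactant end of the path, by 0.9 kcal/mol, which counts as about the same. The product end comes with a reaction energy of 70.8 kcal/mol in electronic energy between the minima at the two ends of the path at B3LYP/def2-SVP//B3LYP-D3(BJ)/def2-SVP in the gas phase.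

What does another functional with another basis set say? The calculation gives a barrier of 100.7 kcal/mol in electronic energy above the minimum at the reactant end of the path at M06-2X/def2-TZVP//B3LYP-D3(BJ)/def2-SVP in the gas phase, and going from B3LYP-D3(BJ)/def2-SVP to M06-2X/def2-TZVP//B3LYP-D3(BJ)/def2-SVP, in electronic energy in the gas phase, moves the barrier, counted from the minimum at the reactant end of the path, by 0.3 kcal/mol, which counts as about the same. For the two ends of the path it gives a reaction energy of 70.7 kcal/mol in electronic energy between the minima at the two ends of the path at M06-2X/def2-TZVP//B3LYP-D3(BJ)/def2-SVP in the gas phase.

One functional remains, on that second basis set. The calculation gives a barrier of 100.2 kcal/mol in electronic energy above the minimum at the reactant end of the path at ωB97M-V/def2-TZVP//B3LYP-D3(BJ)/def2-SVP in the gas phase along with a reaction energy of 71.2 kcal/mol in electronic energy between the minima at the two ends of the path at ωB97M-V/def2-TZVP//B3LYP-D3(BJ)/def2-SVP in the gas phase. As for the move against the starting value, going from B3LYP-D3(BJ)/def2-SVP to ωB97M-V/def2-TZVP//B3LYP-D3(BJ)/def2-SVP, in electronic energy in the gas phase, moves the barrier, counted from the minimum at the reactant end of the path, by 0.2 kcal/mol, which counts as about the same.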